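In `CC=C=C[CH:3]([OH:5])[C:2](=O)O` the carbon C3 carries four different things: the hydrogen H3, the hydroxyl oxygen O5, the carboxyl carbon C2, and the end of an allene chain that closes with a methyl group. C2 in turn bears a carbonyl oxygen and a hydroxyl group of its own. The products are `[H]/[O+:5]=[C-:3]\C=C=CC` and `O=[CH:2]O`. Reading one side against the other, the molecule falls apart at C3. The C3-C2 bond breaks, the C3-H3 bond breaks, and the C2-H3 bond forms, so that the hydrogen leaves with the carboxyl carbon as formic acid. What remains is drawn with a formal negative charge on C3 and a formal positive charge on O5, and C3-O5 rises to a double bond in the drawing. The allene chain and the methyl group are written the same on both sides.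

At the saddle point C2, C3 and H3 make up a three-membered ring of reacting atoms, while the C3-O5 bond lies outside that ring. The hydrogen thus passes between two carbons that are themselves parting.

Two questions are open for a step of this kind. How high is the barrier for it, and how far does that number depend on the level at which the energy is evaluated? A convention is needed for the energies: the level is B3LYP-D3(BJ)/def2-SVP in the gas phase and the energies are given in electronic energy, unless something else is named; a barrier is counted from the minimum at the reactant end of the path. All structures along the path, the saddle point and the minima on both sides, were optimised at that level, and the other levels enter as single points on those structures.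

For the level of the geometries, the climb comes out as a barrier of 81.1 kcal/mol in electronic energy above the minimum at the reactant end of the path at B3LYP-D3(BJ)/def2-SVP in the gas phase. The products' end of the path lies at a 63.5 kcal/mol reaction energy in electronic energy between the minima at the two ends of the path at B3LYP-D3(BJ)/def2-SVP in the gas phase.

The next level is named alike but for the dispersion correction, and it yields a barrier of 80.9 kcal/mol in electronic energy above the minimum at the reactant end of the path at B3LYP/def2-SVP//B3LYP-D3(BJ)/def2-SVP in the gas phase. Set against the geometry's own level, in electronic energy in the gas phase, the change from B3LYP-D3(BJ)/def2-SVP to B3LYP/def2-SVP//B3LYP-D3(BJ)/def2-SVP moves the barrier, counted from the minimum at the reactant end of the path, by 0.2 kcal/mol, which counts as about the same. For the step as a whole the same level has a 62.7 kcal/mol reaction energy in electronic energy between the minima at the two ends of the path at B3LYP/def2-SVP//B3LYP-D3(BJ)/def2-SVP in the gas phase.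

The third level differs in both parts of its name. Here the calculation finds a barrier of 90.4 kcal/mol in electronic energy above the minimum at the reactant end of the path at M06-2X/def2-TZVP//B3LYP-D3(BJ)/def2-SVP in the gas phase, and the two ends of the path are separated by a 65.3 kcal/mol reaction energy in electronic energy between the minima at the two ends of the path at M06-2X/def2-TZVP//B3LYP-D3(BJ)/def2-SVP in the gas phase. As for the barrier's shift at this saddle point, in electronic energy in the gas phase, the change from B3LYP-D3(BJ)/def2-SVP to M06-2X/def2-TZVP//B3LYP-D3(BJ)/def2-SVP raises the barrier, counted from the minimum at the reactant end of the path, by 9.3 kcal/mol.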